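The drawn step is `CC(C)O[C@@H]1O[C@H](CO[C@@H]2OC[C@](O)(CO)[C@H]2[OH:9])[C@@H](O)[C@H](O)[C@H]1O.CN(C)c1cc[n+:4]([C:3](C)=O)cc1.CC(C)[C:7](=O)[O-:5]>>CC(C)O[C@@H]1O[C@H](CO[C@@H]2OC[C@](O)(CO)[C@H]2[O:9][C:3](C)=O)[C@@H](O)[C@H](O)[C@H]1O.CC(C)[C:7](=O)[OH:5].CN(C)c1cc[n:4]cc1`. The drawing shows an acyl transfer from an acyl pyridinium ion to an alcohol, with a carboxylate taking the proton. The substrate has a six-membered ring bearing three hydroxyl groups. A methylene and an oxygen link it to a five-membered ring with one ring oxygen. O9 is a hydroxyl oxygen on this second ring and carries H9, and its ring carbon neighbours a carbon that bears a hydroxyl and a hydroxymethyl group. In the acetyl dimethylaminopyridinium, the acetyl carbon C3 is bonded to the ring nitrogen N4, which bears the formal positive charge. The dimethylamino group stands opposite N4 on the ring. In the isobutyrate, O5 is an oxygen of the carboxylate group on C7 and bears the formal negative charge. Between the drawn sides, O9-C3 forms and H9-O5 forms, while C3-N4 breaks and O9-H9 breaks.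

The forecaster had the structures, the changing bonds, the method and the questions, and no number. The forecaster reasoned that the acetyl group on the cationic ring would be very electrophilic. It expected the dimethylamino group to temper this only partly. The forecaster reasoned that charge would be neutralised in the step, so the intrinsic barrier should be modest. It expected the cost to come mainly from distorting the ion pair and pyramidalising C3. Lost contacts within the ion pair should add some further cost. The forecaster argued that the neutral pyridine would depart easily once an alkoxide-like oxygen bore on C3, which should leave C3-N4 clearly stretched. The forecaster reasoned that the carboxylate would be a strong base in the gas phase, so deprotonation of the hydroxyl should be well advanced as O9 reached C3. The forecaster reasoned that the alkoxide-like oxygen would become acidic only as it bonded to carbon. It expected the proton to sit mostly on the carboxylate, so H9-O5 should be slightly longer than a normal acid hydroxyl bond.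

OrbMol v2 (a neural network potential) gave energies and structures. The potential aims to copy ωB97M-V with def2-TZVPD. A small network taught on like steps at the potential's target DFT level adjusted the electronic energies and left the geometries unchanged. Gas-phase electronic energy is meant, counted from the minimum on the reactant side; at the reactant end the molecules lie together as one complex. The calculation puts the overall energetics at a -11.2 kcal/mol reaction energy between the two end minima, with the products still together as one complex. The step itself shows a 6.9 kcal/mol barrier. The blind guess of 12.0 kcal/mol for the barrier came out 5.1 kcal/mol too high. Just one starting arrangement and conformer of the partners was followed.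

Now the geometry, with the leaving group as the opening question. The reactant has C3-N4 of length 1.46 Å at the start of the path. The transition state shows C3-N4 of length 1.51 Å at the saddle; the forecast of 1.75 Å for C3-N4 was 0.24 Å too long. For the attacking oxygen, the saddle point has O9-C3 at 2.06 Å at the saddle, and the product has O9-C3 of length 1.37 Å at the product end of the path. The bond orders are Wiberg values, by GFN2-xTB. The saddle point carries O9-C3 with a bond order of 0.27 in the transition structure and C3-N4 with a bond order of 0.85. Within the carboxylate it has C7-O5 with a bond order of 1.26.

Then the proton. The reactant has an O9-H9 separation of 1.01 Å at the reactant end of the path, and the saddle point has O9-H9 measuring 1.41 Å in the transition state. The bond orders in that structure are O9-H9 with a bond order of 0.18 and H9-O5 with a bond order of 0.64. The product shows an H9-O5 length of 0.98 Å at the path's product end. At the receiving oxygen O5 the saddle point has an H9-O5 distance of 1.06 Å in the transition state, and the forecast of 1.08 Å for H9-O5 ended up 0.02 Å too long. Zero-point energy is left out of the electronic energies, and a hydrogen moves in this step. The drawing leaves out a hydrogen bond from a hydroxyl hydrogen that stays on its atom to an oxygen (one bond from C7), present at all three points. The path ends with the pyridine off the carbon, and a shallow adduct in between cannot be ruled out at the reference level.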